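Let us start with what stands on the board, `C[C:3]1=[C:4](C)[C@H:9](Oc2ccccc2)[C:8]1=O`. We have a four-membered ring. Its atoms run C3, C4, C9, C8 and back to C3. C3 and C4 each carry a methyl group, and the double bond of the ring joins them. C8 is the carbonyl carbon. C9 stands between C4 and C8, and it bears one hydrogen and a phenoxy group, attached through its oxygen. C9 is also the one stereocentre of the molecule as drawn.

Now we ask which bonds must change. C8-C9 breaks, and the ring opens. C8-C3 rises to a double bond, and C8 keeps its oxygen, so we arrive at a ketene. C4-C9 rises to a double bond. C3-C4 drops to a single bond. Written with its labels, the E-alkene path is `C[C:3]1=[C:4](C)[C@H:9](Oc2ccccc2)[C:8]1=O>>C[C:3](/[C:4](C)=[CH:9]/Oc1ccccc1)=[C:8]=O`.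

Where is the fork? Look at the new double bond C4-C9. C4 carries a methyl group and C3, and C9 carries a hydrogen and the phenoxy group, so this alkene can come out in two forms. One path ends at the E-alkene, `CC(=C=O)/C(C)=C/Oc1ccccc1`, and the other ends at the Z-alkene, `CC(=C=O)/C(C)=C\Oc1ccccc1`. Both paths change the same bonds, and the name of the alkene tells them apart.

What would one expect from these structures alone? The forecaster reasoned that this is a conrotatory ring opening. It reasoned that the two paths differ in the sense of rotation at C9. It pictured the phenoxy group rotating outward on the E-alkene path and inward on the Z-alkene path. The forecaster thought of the phenoxy group as a donor with lone pairs on oxygen. It reasoned that inward rotation would force that lone-pair density toward the filled orbital of the breaking bond. It reasoned that outward rotation would let the lone pairs meet the empty combination. The forecaster argued, mistakenly, that inward rotation would also swing the group past the methyl on C4, when it is outward rotation that turns the group toward that methyl. On that mistaken picture, outward rotation should carry the group into open space. The forecaster judged that both effects would point the same way. The forecaster expected that the E-alkene path would have the lower barrier, and it guessed the size of that gap as well.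

For the energies, unless something else is named, an energy here is an electronic energy at ωB97M-V/def2-TZVP on geometries from B3LYP-D3(BJ)/def2-SVP in the gas phase, and a barrier is counted from the reactant at its lowest located minimum. Take the two barriers. The blind forecast that the E-alkene path would have the lower barrier holds: the barrier in electronic energy above the reactant at its lowest located minimum at ωB97M-V/def2-TZVP//B3LYP-D3(BJ)/def2-SVP in the gas phase on the E-alkene path, 28.2 kcal/mol, is lower than that on the Z-alkene path, 38.6 kcal/mol. The blind forecast of 7.0 kcal/mol for the gap by which the E-alkene path would lie below the other, both barriers taken in electronic energy above the reactant at its lowest located minimum at ωB97M-V/def2-TZVP//B3LYP-D3(BJ)/def2-SVP in the gas phase, came out 3.4 kcal/mol too small. For the fork as a whole, the E-alkene path is favoured over the Z-alkene path, of the paths computed, and the barrier in electronic energy above the reactant at its lowest located minimum at ωB97M-V/def2-TZVP//B3LYP-D3(BJ)/def2-SVP in the gas phase of the Z-alkene path lies 10.4 kcal/mol above that of the E-alkene path.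

What sets the two paths apart? Let us turn to the products at the end of each one. The reaction energy in electronic energy between the separate, relaxed molecules of the two sides at ωB97M-V/def2-TZVP//B3LYP-D3(BJ)/def2-SVP in the gas phase on the E-alkene path, 4.8 kcal/mol, and that on the Z-alkene path, 5.0 kcal/mol, are about the same.

Inside the two transition states we ask about C8-C9, the bond that breaks, and about its two carbons. For that question, the charges are IAO charges and the bond orders are of Wiberg's kind, in the IAO basis, at B3LYP-D3(BJ)/def2-SVP. Set side by side, the two paths are about the same in the share of its change in bond order that C8-C9 has made, the charge on C8 and the charge on C9, all at the transition state.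

One further pair of barriers goes on the board, and here the barrier in electronic energy above the reactant at its lowest located minimum at B3LYP-D3(BJ)/def2-SVP in the gas phase on the Z-alkene path, 35.2 kcal/mol, is higher than that on the E-alkene path, 24.8 kcal/mol.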